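Question: how far along its path does the saddle point of this step lie, how does that go with the reaction energy, and does this step go with its class?

At the reactant end of the path, before any bond has started to change, the molecule is the bicycle `CO[C:3]1=[CH:9][C@H:2]2[O:8][C:4](=O)[C@@H:10]1[C:6](SC)=[C:7]2C`. The whole step as drawn is `CO[C:3]1=[CH:9][C@H:2]2[O:8][C:4](=O)[C@@H:10]1[C:6](SC)=[C:7]2C>>CO[c:3]1[cH:9][cH:2][c:7](C)[c:6](SC)[cH:10]1.O=[C:4]=[O:8]`. As drawn, from left to right, this step is a retro-Diels-Alder loss of carbon dioxide from the bicyclic adduct of a 2-pyrone and an alkyne.

In the reactant, C2 and C10 are the two bridgeheads, and three bridges of two atoms each run between them. In one bridge, C9 and C3 are joined by a double bond. In the second, C7 and C6 are joined by a double bond. The third is the cyclic ester link: O8 is bonded to C2, C4 is bonded to C10, and C4 carries the carbonyl oxygen.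

The atoms of the two breaking bonds have these surroundings. C10 bears one hydrogen, and its neighbours in the carbon ring are C3, which carries a methoxy group, and C6, which carries a methylthio group. C2 also bears one hydrogen, and its neighbours in the carbon ring are C9, which bears a hydrogen, and C7, which carries a methyl group. C4 bears no hydrogen.

Two bonds break, C10-C4 and C2-O8, and no bond forms between atoms that were apart. C4 leaves with its two oxygens as carbon dioxide, `O=[C:4]=[O:8]`, and O8-C4 rises to a double bond. The six carbons C2, C9, C3, C10, C6 and C7 stay joined in one ring, in the same sequence, and that ring is the benzene ring of `CO[c:3]1[cH:9][cH:2][c:7](C)[c:6](SC)[cH:10]1`. Each group stays on its carbon: the methoxy group on C3, the methyl group on C7, the methylthio group on C6, and a hydrogen on each of C2, C9 and C10. In the product, the methoxy and methyl groups stand para to each other, and C6 lies between C7 and C10. The two bonds to watch along the path are C10-C4 and C2-O8.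

Energies are electronic, at B3LYP-D3(BJ)/def2-SVP in the gas phase, counted from the minimum at the reactant end of the path; how far a bond has come means the share made of its change in Wiberg bond order between the path's two ends. The barrier comes to 11.8 kcal/mol, the reaction energy to -49.0 kcal/mol. The saddle point in numbers: C10-C4 1.67 Å (bond order 0.75) and C2-O8 1.95 Å (bond order 0.44). 34%: so far, on the mean, the two breaking bonds have come at the saddle point; over 372 steps of the class, computed alike, the median is 39%, and the middle eight tenths run from 36% to 41%: this step lies under the lower end of that span. Of these steps the half with a reaction energy of -53.4 kcal/mol or under has its saddle points at a median of 39%, the other half at 39%: within a point of each other: in this class the two halves do not part; this step is of the less downhill half. Three classes computed alike, in the order of their median reaction energies, each with that median and with the median of how far the bonds have come at its saddle points: this step's own class, 372 steps: -53.4 kcal/mol, 39%; 79 steps of the kind a gas-phase addition of the O-H bond of a single water or alcohol molecule across a carbonyl oxide: -31.0 kcal/mol, 27%; 79 steps of the kind a 1,3-dipolar cycloaddition of nitrous oxide to an alkene: +0.9 kcal/mol, 42%. Of every 100 steps of this step's class 0 have the bond in C10-C4's place further along at the saddle point, 83 the one in C2-O8's place, and in 17 the two are level or no call can be made; in this step C2-O8 is the further along. Within 3 points of the median of this step's class: there lie eight of ten or more of its steps, and so much a next step of the class has to allow for. At the more reliable ωB97M-V/def2-TZVP the median reaction energy for the 1,3-dipolar cycloaddition of nitrous oxide to an alkene would be about -5 kcal/mol in place of +0.9 kcal/mol, so over half of the steps counted for it are downhill, not uphill.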